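Two small molecules meet in this case, and the drawing already says much about the atoms involved: `[CH2:2]=[S+:1][O-:3].OC[C:8]#[CH:9]>>OC[C:8]1=[CH:9][CH2:2][S:1][O:3]1`. In the first molecule, S1 stands in the middle of a chain of three atoms and carries the formal positive charge, with the methylene end C2 on one side and O3, carrying the formal negative charge, on the other. In the second molecule, C8 and C9 are the two carbons of the triple bond. C9 is the terminal carbon and bears one hydrogen, while C8 bears the hydroxymethyl group, whose oxygen takes no part in the change as drawn. Two bonds form, C2-C9 and O3-C8. The product has a five-membered ring of C2, S1, O3, C8 and C9, with a double bond between C8 and C9 and the hydroxymethyl group still on C8.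

As drawn, from left to right, this step is a 1,3-dipolar cycloaddition of a sulfine (a thiocarbonyl oxide) to an alkyne.

At the saddle point the reacting atoms form a ring of five atoms. That saddle point and the minima on both sides were optimised at B3LYP-D3(BJ)/def2-SVP, and every other level named here is a single point on those geometries. What does each of those levels do to the barrier of this one step? And how high is the barrier at each of them?

Unless something else is named, an energy here is an electronic energy at B3LYP-D3(BJ)/def2-SVP in the gas phase and a barrier is counted from the separated molecules. The shifts come first, starting with the dispersion term: at B3LYP-D3(BJ)/def2-SVP, in electronic energy, the D3(BJ) dispersion term lowers the barrier, counted from the separated molecules, by 5.6 kcal/mol. A change of functional on the same basis set comes next: with B3LYP-D3(BJ)/def2-SVP as the reference, ωB97X-D/def2-SVP//B3LYP-D3(BJ)/def2-SVP gives a barrier, counted from the separated molecules, that is 5.9 kcal/mol higher, in electronic energy in the gas phase. Then comes a change of basis set on that functional: with B3LYP-D3(BJ)/def2-SVP as the reference, ωB97X-D/def2-TZVP//B3LYP-D3(BJ)/def2-SVP gives a barrier, counted from the separated molecules, that is 14.1 kcal/mol higher, in electronic energy in the gas phase. The remaining level changes both functional and basis set: with B3LYP-D3(BJ)/def2-SVP as the reference, M06-2X/6-311+G(d,p)//B3LYP-D3(BJ)/def2-SVP gives a barrier, counted from the separated molecules, that is 6.6 kcal/mol higher, in electronic energy in the gas phase.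

Now the barriers themselves, in the same order, beginning at the level of the geometry. The saddle point lies at a barrier of 2.8 kcal/mol at B3LYP-D3(BJ)/def2-SVP in the gas phase, in electronic energy, above the separated molecules. Next in the series, the calculation returns a barrier of 8.4 kcal/mol at B3LYP/def2-SVP//B3LYP-D3(BJ)/def2-SVP in the gas phase, in electronic energy, above the separated molecules. The change of functional brings a barrier of 8.7 kcal/mol at ωB97X-D/def2-SVP//B3LYP-D3(BJ)/def2-SVP in the gas phase, in electronic energy, above the separated molecules. The change of basis set brings a barrier of 16.9 kcal/mol at ωB97X-D/def2-TZVP//B3LYP-D3(BJ)/def2-SVP in the gas phase, in electronic energy, above the separated molecules. The remaining level closes the series with a barrier of 9.4 kcal/mol at M06-2X/6-311+G(d,p)//B3LYP-D3(BJ)/def2-SVP in the gas phase, in electronic energy, above the separated molecules.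

What of the step as a whole, from the two molecules to the ring? The geometry's own level assigns it a reaction energy of -68.6 kcal/mol at B3LYP-D3(BJ)/def2-SVP in the gas phase, in electronic energy, between the separate, relaxed molecules of the two sides. Next in the series stands a reaction energy of -63.6 kcal/mol at B3LYP/def2-SVP//B3LYP-D3(BJ)/def2-SVP in the gas phase, in electronic energy, between the separate, relaxed molecules of the two sides. The same structures then yield a reaction energy of -72.7 kcal/mol at ωB97X-D/def2-SVP//B3LYP-D3(BJ)/def2-SVP in the gas phase, in electronic energy, between the separate, relaxed molecules of the two sides. After that comes a reaction energy of -53.3 kcal/mol at ωB97X-D/def2-TZVP//B3LYP-D3(BJ)/def2-SVP in the gas phase, in electronic energy, between the separate, relaxed molecules of the two sides. The final entry is a reaction energy of -65.7 kcal/mol at M06-2X/6-311+G(d,p)//B3LYP-D3(BJ)/def2-SVP in the gas phase, in electronic energy, between the separate, relaxed molecules of the two sides.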